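Let us begin with what the board shows. The ring `C[c:4]1o[c:6](C)[cH:3][cH:2]1` has five atoms, with an oxygen between C4 and C6, and each of those two carbons carries a methyl group. C2 and C3 each carry a hydrogen, with C2 joined to C4 and C3 joined to C6. Beside it stands `COC(OC)[CH:9]=[O:1]`. Here C9 is doubly bonded to O1, holds one hydrogen and carries the dimethoxymethyl group, a saturated carbon with two methoxy groups on it. So both ends of the diene bear methyl groups, and the substituent of the dienophile stands on C9.

Now we draw the change: `C[c:4]1o[c:6](C)[cH:3][cH:2]1.COC(OC)[CH:9]=[O:1]>>COC(OC)[C@@H:9]1[C@@:4]2(C)O[C@:6](C)([CH:3]=[CH:2]2)[O:1]1`. Two bonds form, C4-C9 and C6-O1. In the drawn product C9-O1 drops to a single bond, C4-C2 and C3-C6 drop to single bonds, and C2-C3 rises to a double bond. Three bridges now join C4 and C6: the ring oxygen, the pair C9 and O1, and the pair C2 and C3.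

There is a fork here, and the bonds do not tell its branches apart, because both paths make the same two. The paths go by the names endo and exo, and these names refer to the dimethoxymethyl group. The products are stereoisomers: `COC(OC)[C@H]1O[C@@]2(C)C=C[C@]1(C)O2` on the endo path and `COC(OC)[C@H]1O[C@]2(C)C=C[C@@]1(C)O2` on the exo path. At each transition state the reacting atoms form a ring of six atoms.

The forecaster reasoned that the saturated dimethoxymethyl group would offer no stabilizing overlap with the diene on the endo path. It reasoned that the group would be pressed against the C2-C3 bridge on that path and would point into open space on the exo path. The forecaster thought that the methyl groups on C4 and C6 would amplify this difference. The forecaster expected that the exo path would have the lower barrier, and it guessed a size for the gap.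

Now the barriers. Unless the sentence names something else, read every energy as electronic energy at ωB97M-V/def2-TZVP on geometries from B3LYP-D3(BJ)/def2-SVP in the gas phase and every barrier as measured from the separated molecules. The blind forecast that the exo path would have the lower barrier does not hold: the barrier in electronic energy above the separated molecules at ωB97M-V/def2-TZVP//B3LYP-D3(BJ)/def2-SVP in the gas phase on the exo path, 18.0 kcal/mol, is higher than that on the endo path, 16.8 kcal/mol. On the size of the gap, the blind forecast of 1.5 kcal/mol for the gap by which the exo path would lie below the other, both barriers taken in electronic energy above the separated molecules at ωB97M-V/def2-TZVP//B3LYP-D3(BJ)/def2-SVP in the gas phase, came out 2.7 kcal/mol too large. The endo path is favoured over the exo path, of the paths computed, and the barrier in electronic energy above the separated molecules at ωB97M-V/def2-TZVP//B3LYP-D3(BJ)/def2-SVP in the gas phase of the endo path lies 1.2 kcal/mol below that of the exo path.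

Turning to the products, the reaction energy in electronic energy between the separate, relaxed molecules of the two sides at ωB97M-V/def2-TZVP//B3LYP-D3(BJ)/def2-SVP in the gas phase on the exo path, -5.8 kcal/mol, and that on the endo path, -5.4 kcal/mol, are about the same.

Next we go to the two saddle points. The charges are IAO charges and the bond orders are of Wiberg's kind, in the IAO basis, at B3LYP-D3(BJ)/def2-SVP. The transition state is central in both paths. Take the exo path and its two new bonds: at the exo transition state, C4-C9 is further along than C6-O1. At the endo transition state, C6-O1 is less advanced than C4-C9. Setting the two saddle points side by side, the two paths are about the same in the share of its change in bond order that C4-C9 has made, the share of its change in bond order that C6-O1 has made, the charge on C4, the charge on C6, the charge on C9 and the charge on O1, all at the transition state.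

For one more look at the barriers, the barrier in electronic energy above the separated molecules at B3LYP-D3(BJ)/def2-SVP in the gas phase on the exo path, 16.3 kcal/mol, and that on the endo path, 15.3 kcal/mol, are about the same.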